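`N#C[C:2]#[N+:7][N-:5]c1ccccc1.c1coc([C:3]#[N:9])n1`

Two bonds have to be made, C2-N9 and N5-C3, and the drawing marks none as broken: `N#C[C:2]#[N+:7][N-:5]c1ccccc1.c1coc([C:3]#[N:9])n1>>N#C[c:2]1[n:7][n:5](-c2ccccc2)[c:3](-c2ncco2)[n:9]1`. Take the left side atom by atom, and trust nothing that the drawing leaves out. In the first molecule, `N#C[C:2]#[N+:7][N-:5]c1ccccc1`, a chain runs from a cyano group through C2 and N7 to N5, and N5 bears a phenyl ring. C2 is triple-bonded to N7. N7 carries a formal positive charge and N5 a formal negative charge. In the second molecule, `[N:9]#[C:3]c1ncco1`, an oxazole ring bears a cyano group, with C3 as its carbon and N9 as its nitrogen. Which atom of the first molecule meets which atom of the second? The labels say it: C2 meets N9, and N5 meets C3.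

A ring of five atoms stands on the right side of the arrow, in `N#C[c:2]1[n:9][c:3](-c2ncco2)[n:5](-c2ccccc2)[n:7]1`, and it holds three nitrogens. Its members, in order, are C2, N7, N5, C3 and N9. C2 keeps the cyano group, N5 keeps the phenyl ring and C3 keeps the oxazole ring. C2-N7 and N9-C3 are drawn triple on the left and stand as ring bonds on the right.

As drawn, from left to right, this step is a 1,3-dipolar cycloaddition of a nitrile imine to a cyano group.

A sceptic wants the terms fixed ahead of any number. Unless something else is named, an energy here is an electronic energy at B3LYP-D3(BJ)/def2-SVP in the gas phase and a barrier is counted from the complex of the two partners. By bond order is meant the Wiberg bond order in the IAO basis, by charge the IAO charge.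

Where on the path does the transition state lie? The transition state is reached at 24% of the stretch of the path in which the bonds change. How high does it stand? The climb comes out as a barrier of 11.9 kcal/mol above the complex of the two partners, in electronic energy at B3LYP-D3(BJ)/def2-SVP in the gas phase. Beside it stands a barrier of 12.4 kcal/mol above the complex of the two partners, in electronic energy at ωB97M-V/def2-TZVP//B3LYP-D3(BJ)/def2-SVP in the gas phase.

What do C2-N9 and N5-C3 measure at that point? Once 24% of the stretch of the path in which the bonds change lies behind, the electronic energy at B3LYP-D3(BJ)/def2-SVP in the gas phase has come to 11.9 kcal/mol above the complex of the two partners; C2-N9 measures 2.05 Å (bond order 0.30), N5-C3 measures 2.38 Å (0.16). And how far have the two forming bonds come there? At the transition state the two forming bonds stand, on average, at 18% of their change in bond order; under 40% counts as early and over 60% as late, so it is early; the per cent of the stretch measures something else, the place on the way.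

Do C2-N9 and N5-C3 change together, or one after the other? Along the path C2-N9 changes before N5-C3. Where on the stretch does each of them reach the midpoint of its change? C2-N9 reaches half of its change at 42% of the stretch of the path in which the bonds change, and N5-C3 reaches half of its change at 67% of that stretch. The path has a single stage.

What do C2-N9 and N5-C3 look like on the far side of the transition state? Once 76% of the stretch of the path in which the bonds change lies behind, the electronic energy at B3LYP-D3(BJ)/def2-SVP in the gas phase has come to 28.5 kcal/mol below the complex of the two partners; C2-N9 measures 1.39 Å (bond order 1.16), N5-C3 measures 1.84 Å (0.75). From the point at 76% of that stretch the energy has 41.1 kcal/mol yet to fall to the minimum at the product end of the path. For the step, the calculation puts a reaction energy of -69.6 kcal/mol between the minima at the two ends of the path, in electronic energy at B3LYP-D3(BJ)/def2-SVP in the gas phase.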